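Look first at the drawing, `Fc1cc(F)cc([C:6]([C:2]2=[C:7]([CH3:4])CCC2)=[O:5])c1>>Fc1cc(F)cc(/[C:6](=[C:2]2\CCC[C:7]2=[CH2:4])[OH:5])c1`, and trust nothing else yet. C6 carries O5 as a carbonyl oxygen, and it also carries a difluorophenyl ring. On its other side C6 is bonded to C2. C2 is doubly bonded to C7, and both of these carbons belong to the same ring. C7 bears the methyl carbon C4, and C4 holds H4. The product keeps that ring, with C4 now a methylene end outside it and the former H4 sitting on O5. So H4-O5 forms and H4-C4 breaks. C4-C7 rises to a double bond, and C2-C6 rises to a double bond. C7-C2 drops to a single bond, and C6-O5 drops to a single bond.

As drawn, from left to right, this step is a [1,5] sigmatropic shift of hydrogen from a methyl group, cis to the carbonyl group, to the oxygen of an enone or enal, giving a dienol.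

What may one expect from these structures alone, and on whose word? The forecaster reasoned that a ketone going over to an enol would be an uphill change. It argued that H4 would have to cross a long distance, and it expected a steep climb for that crossing. The forecaster thought that H4-C4 would stretch and break before H4-O5 was well formed. It pictured a transition state displaced toward the product, in keeping with that uphill change. The forecaster concluded that a single saddle point would carry the whole change in one stage.

Now for the calculation, and it needs its terms fixed. Unless the sentence names something else, read every energy as electronic energy at B3LYP-D3(BJ)/def2-SVP in the gas phase and every barrier as measured from the minimum at the reactant end of the path. By bond order is meant the Wiberg bond order in the IAO basis, by charge the IAO charge.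

Where do H4, C4 and O5 stand near the start of the stretch? At 8% of the stretch of the path in which the bonds change, the electronic energy at B3LYP-D3(BJ)/def2-SVP in the gas phase is 10.4 kcal/mol above the minimum at the reactant end of the path, with H4-O5 at 1.79 Å (bond order 0.06), H4-C4 at 1.10 Å (0.86).

How high does the saddle between C4 and O5 stand? The climb comes out as a 30.4 kcal/mol barrier at ωB97M-V/def2-TZVP//B3LYP-D3(BJ)/def2-SVP in the gas phase, in electronic energy, above the minimum at the reactant end of the path, beside a 27.1 kcal/mol barrier at B3LYP-D3(BJ)/def2-SVP in the gas phase, in electronic energy, above the minimum at the reactant end of the path. The blind forecast of 41.0 kcal/mol for the barrier in electronic energy above the minimum at the reactant end of the path at B3LYP-D3(BJ)/def2-SVP in the gas phase proved 13.9 kcal/mol too high.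

And where on the way does that saddle lie? The transition state comes at 44% of the stretch of the path in which the bonds change. The blind forecast that the transition state would be late does not hold: at the transition state the two forming and breaking bonds stand, on average, at 53% of their change in bond order; under 40% counts as early and over 60% as late, so it is central; the per cent of the stretch measures something else, the place on the way.

Which of the two bonds to H4 is further on at that saddle, H4-C4 or H4-O5? At the transition state, H4-C4 and H4-O5 are about equally far along. The blind forecast that H4-C4 would change before H4-O5 along the path stays open: the calculation does not settle it.

What has become of H4-O5 and H4-C4 a little further along? At 50% of the stretch of the path in which the bonds change, the electronic energy at B3LYP-D3(BJ)/def2-SVP in the gas phase is 25.7 kcal/mol above the minimum at the reactant end of the path, with H4-O5 at 1.15 Å (bond order 0.53), H4-C4 at 1.48 Å (0.31). At 50% of that stretch the path is not yet at its end: the energy there lies 14.7 kcal/mol above the minimum at the product end of the path. The calculation gives an 11.0 kcal/mol reaction energy at B3LYP-D3(BJ)/def2-SVP in the gas phase, in electronic energy, between the minima at the two ends of the path.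

And how many stages does the change of these bonds take? The blind forecast that the path would run in one stage holds: along the path the bonds change in one stage.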